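Which bonds change in `C1CC[CH:4]=[N+:3]([O-:6])C1.COC(=O)[C:8]#[N:9]>>COC(=O)[C:8]1=[N:9][C@@H:4]2CCCC[N:3]2[O:6]1`, how high is the barrier of this step, and what does it say for a next step of the same class?

The bonds to be made are C4-N9 and O6-C8, and the bonds that change as drawn are C4-N3 and N9-C8. As drawn, from left to right, this step is a 1,3-dipolar cycloaddition of a nitrone to a nitrile.

The nitrone is a six-membered ring of N3, C4 and four methylene carbons. C4 carries one hydrogen, is doubly bonded to N3, and has a ring methylene as its remaining neighbour. N3 holds the formal positive charge, is bonded to another ring methylene, and carries O6 as its one atom outside the ring. O6 holds the formal negative charge. The chain C4, N3, O6 is the part of this molecule that reacts, with C4 and O6 as its ends.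

The nitrile is a small open-chain molecule. C8 is triply bonded to N9, and N9 bears nothing else. The other neighbour of C8 is the carbonyl carbon of a methyl ester group.

The pairing as drawn joins C4 to N9 and O6 to C8. C4-N9 forms and O6-C8 forms. C4-N3 drops to a single bond, and N9-C8 drops to a double bond.

The product has a new five-membered ring of O6, C8, N9, C4 and N3, fused to the six-membered ring through the shared C4-N3 bond. C8 now bears O6, the ester group and its double bond to N9. C4 is now a stereocentre bearing its hydrogen, N9, N3 and the methylene. Neither N3 nor O6 holds a formal charge.

On geometries from B3LYP-D3(BJ)/def2-SVP throughout: electronic energies in the gas phase, with barriers from the separated molecules. The barrier of this step: 10.3 kcal/mol at B3LYP/def2-SVP; 4.4 kcal/mol at B3LYP-D3(BJ)/def2-SVP; the move, -5.9 kcal/mol. That move has a median of -6.4 kcal/mol in its class (49 steps computed alike) and runs from -7.1 kcal/mol to -5.6 kcal/mol in eight of ten: this step lies inside that span. The barrier at B3LYP/def2-SVP with the class's median added came within 0.8 kcal/mol of the barrier at B3LYP-D3(BJ)/def2-SVP in eight of ten or more of these steps: allow for as much on a next step of the class. For this step the sum is 3.9 kcal/mol and the barrier at B3LYP-D3(BJ)/def2-SVP 4.4 kcal/mol: 0.5 kcal/mol apart, within the allowance; taken as it is, the barrier at B3LYP/def2-SVP misses that at B3LYP-D3(BJ)/def2-SVP by 5.9 kcal/mol; this step is one of the 49 steps counted.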